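`COC(=O)[C@@H]1[C@@H](S(C)(=O)=O)[C@@H:6]2[N:5]=[N:7][C@@:8]1(C)[N:3]=[N:9]2`

Look at what sits on and next to the two bridgehead carbons, C6 and C8, in `COC(=O)[C@@H]1[C@@H](S(C)(=O)=O)[C@@H:6]2[N:5]=[N:7][C@@:8]1(C)[N:3]=[N:9]2>>COC(=O)[C@@H]1[C@@H](S(C)(=O)=O)[CH:6]=[N:5][N:7]=[C:8]1C.[N:9]#[N:3]`. As drawn, from left to right, this step is a retro-Diels-Alder loss of dinitrogen from the bridged adduct of an azine and an alkene or allene. C8 carries a methyl group and C6 carries a hydrogen. The ring carbon next to C8 holds a methyl ester group and a hydrogen, and the ring carbon next to C6 holds a methylsulfonyl group and a hydrogen. Those two ring carbons are bonded to each other and form one of three two-atom bridges between C6 and C8. The second bridge is the double-bonded nitrogen pair N5 and N7, with N5 on C6 and N7 on C8. The third is the double-bonded nitrogen pair N3 and N9, with N9 on C6 and N3 on C8. Any two bridges, with the bridgehead carbons, make a ring of six atoms. Two bonds break in this step: C8-N3 breaks and N9-C6 breaks. Each of them joins a bridgehead carbon to a nitrogen of the third bridge. N3 and N9 leave as dinitrogen, in which N3-N9 is a triple bond. C8-N7 rises to a double bond, C6-N5 rises to a double bond, and N5-N7 drops to a single bond. The new organic product has a single ring of six atoms, with two carbon-nitrogen double bonds joined through N5-N7; C6 now bears one hydrogen and C8 one methyl group, and neither is a bridgehead now. Harmonic frequencies, geometries and energies all come from B3LYP-D3(BJ)/def2-SVP, gas phase; both barriers are heights above the reactant at its lowest located minimum; throughout this class one molecule passes through the saddle point. The energy that vibrations keep at absolute zero, the zero-point energy, differs between starting point and saddle point: that difference is added to the electronic barrier. In electronic energy the barrier is 9.0 kcal/mol, with zero-point energy 7.2 kcal/mol: this step's correction comes to -1.8 kcal/mol. A median correction of -1.9 kcal/mol comes from 562 counted steps of the class; the range -2.0 kcal/mol to -1.7 kcal/mol covers four of five; the step told here lies inside that range. Once 1.9 kcal/mol was taken off, the electronic barrier came within the margin, 0.2 kcal/mol, of the barrier with zero-point energy in at least four of five counted steps; estimate a further step likewise. Here: 7.1 kcal/mol with the median correction, 7.2 kcal/mol by the calculation: 0.1 kcal/mol apart, inside the margin.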